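The two partners are `CCC` and `NC#CN`, written with labels as `C[CH2:1][CH3:8]` and `N[C:9]#[C:5]N`. In the alkane, C1 is the middle carbon: it bears a methyl group, the hydrogen H1 and the neighbouring carbon C8. C8 is a methyl end, and H8 is one of its hydrogens. In the other partner, C9 and C5 are joined by a triple bond, and each of them carries an amino group.

The products are `[CH2:8]=[CH:1]C` and `N/[CH:9]=[CH:5]\N`. Reading one side against the other gives the list of changes. C8-H8 breaks and C1-H1 breaks. C9-H8 forms and C5-H1 forms. C1-C8 rises to a double bond, and C9-C5 drops to a double bond. Both hydrogens end up on the same side of that double bond, with the two amino groups on the other. The six reacting atoms C1, H1, C5, C9, H8 and C8 make up the ring of the transition state.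

Three things are open. Do the two hydrogens travel as a pair or one by one? Where on the path does the transition state lie? How high is the barrier?

To follow the path, two conventions are needed. For the state of each bond, bond orders are Wiberg bond orders in the IAO basis. For the energies, what follows is electronic energy at B3LYP-D3(BJ)/def2-SVP in the gas phase wherever nothing else is named, with each barrier counted from the complex of the two partners.

What to look at on the way up is how each hydrogen stands between the carbon it leaves and the carbon it goes to. The calculation finds that at 24% of the stretch of the path in which the bonds change the electronic energy at B3LYP-D3(BJ)/def2-SVP in the gas phase is 33.2 kcal/mol above the complex of the two partners, with C9-H8 at 1.74 Å (bond order 0.11), C5-H1 at 1.71 Å (0.12), C8-H8 at 1.13 Å (0.85), C1-H1 at 1.11 Å (0.83).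

Now the question of the pair. For the two new bonds on the diaminoalkyne carbons, along the path C5-H1 and C9-H8 change together. For the two bonds given up by the alkane, along the path C1-H1 and C8-H8 change together. As to the shape of the whole profile, the path runs in one stage.

Where is the top? In the calculation, the transition state lies at 44% of the stretch of the path in which the bonds change. On each side of the ring a hydrogen sits between two carbons there: C8-H8 and C9-H8 are about equally far along at the transition state, and C1-H1 and C5-H1 are about equally far along at the transition state.

How high is that top? The saddle point stands for a barrier in electronic energy above the complex of the two partners at B3LYP-D3(BJ)/def2-SVP in the gas phase that comes to 45.7 kcal/mol. A single-point energy on the same geometry yields a barrier in electronic energy above the complex of the two partners at ωB97M-V/def2-TZVP//B3LYP-D3(BJ)/def2-SVP in the gas phase that comes to 53.8 kcal/mol.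

What remains is the product end, where the thing to look at is the distance of each hydrogen from its old carbon and the state of its new bond. Computed there, at 97% of the stretch of the path in which the bonds change the electronic energy at B3LYP-D3(BJ)/def2-SVP in the gas phase is 8.7 kcal/mol above the complex of the two partners, with C9-H8 at 1.09 Å (bond order 0.89), C5-H1 at 1.09 Å (0.89), C8-H8 at 1.88 Å (0.05), C1-H1 at 1.90 Å (0.05).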